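What happens in this step, and how much does its barrier depend on the kind of calculation, so that I know what to allow on a next step of its kind?

Start from the drawing, `C[C:2](C)=[C:6](O)/[N:3]=[C:5](\C)N>>C[C:2]1(C)[C:6](O)=[N:3][C:5]1(C)N`: two methyl groups sit on C2, a hydroxyl group sits on C6, and a methyl group and an amino group sit on C5. A class here gathers steps in which the same bonds change; in this step a carbon-carbon bond forms, a carbon-nitrogen single bond becomes a double bond, a carbon-carbon double bond becomes a single bond and a carbon-nitrogen double bond becomes a single bond; its fellow members are steps that start from one molecule, from a public data set, recomputed here. Of a structure only the changing bonds, and which of them have an atom in common, decide on membership; 10 non-hydrogen atoms is the largest member's size.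

The reactant is an open chain whose four reacting atoms stand in a row, C2, C6, N3 and C5, with C2-C6 and N3-C5 drawn as double bonds and C6-N3 between them as a single bond. The end carbons, C2 and C5, carry no hydrogen, and N3 carries no group of its own. The C5-C2 bond forms between those two ends. C2-C6 drops to a single bond, C6-N3 rises to a double bond, and N3-C5 drops to a single bond. At the saddle point the reacting atoms form a ring of four atoms. New in the product is a ring of three carbons and one nitrogen, in which C2 and C5 each bear four single bonds and C6 bears the hydroxyl group beside its double bond to N3.

On geometries from B3LYP-D3(BJ)/def2-SVP throughout: electronic energies in the gas phase, with barriers from the minimum at the reactant end of the path. From M06-2X/def2-TZVP to ωB97M-V/def2-TZVP this step's barrier goes from 36.3 kcal/mol to 34.4 kcal/mol: by -1.9 kcal/mol. Of its class 289 steps are computed alike: for them that move has a median of -2.1 kcal/mol, and eight of ten lie between -2.8 kcal/mol and -1.5 kcal/mol: this step lies inside that span. For a next step computed alike expect the barrier at ωB97M-V/def2-TZVP within 0.7 kcal/mol of its barrier at M06-2X/def2-TZVP plus the class's median: eight of ten or more of the counted steps lay inside. This step's own barriers, 36.3 kcal/mol at M06-2X/def2-TZVP and 34.4 kcal/mol at ωB97M-V/def2-TZVP, differ by 1.9 kcal/mol; adding the median gives 34.2 kcal/mol and leaves 0.2 kcal/mol: within the allowance. This step is one of the 289 steps counted.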